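The bonds to be made in `O=c1o[cH:9][cH:1][cH:2][cH:7]1.N#Cc1cccc([CH:3]=[CH2:8])c1>>N#Cc1cccc([C@H:3]2[C@@H:7]3C(=O)O[C@@H:9]([CH:1]=[CH:2]3)[CH2:8]2)c1` are C7-C3 and C9-C8, and none is broken.

As drawn, from left to right, this step is a Diels-Alder reaction of a 2-pyrone with an alkene.

What are the two molecules? The first is a six-membered ring of five carbons and one oxygen, with a carbonyl group on the ring. C9 is the ring carbon bonded to the ring oxygen, C7 is the ring carbon bonded to the carbonyl carbon, and each bears one hydrogen. C1 and C2 stand between them, and the double bonds as drawn are C9-C1 and C2-C7. The second molecule is a styrene: a vinyl group on a benzene ring, with a cyano group meta to it. C3 is the vinyl carbon bonded to the benzene ring, and C8 is the methylene end.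

Which end meets which atom? C3, with its aryl group, joins C7, the neighbour of the carbonyl carbon. C8 joins C9, the neighbour of the ring oxygen.

What becomes of the double bonds? C7-C2 drops to a single bond, C1-C9 drops to a single bond, and C3-C8 drops to a single bond. C2-C1 rises to a double bond.

What is new in the product? A ring of six carbons, C7, C3, C8, C9, C1 and C2, is new, and the ester unit bridges it between C7 and C9. C7 and C9 are bridgeheads, C3 bears the aryl group and one hydrogen, and C8 is a methylene group.

Electronic energies in the gas phase, barriers from the separated molecules; both levels on geometries from B3LYP-D3(BJ)/def2-SVP.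

At M06-2X/def2-TZVP this step's barrier is 17.8 kcal/mol, at ωB97M-V/def2-TZVP 17.9 kcal/mol: a move by +0.1 kcal/mol. The class's own record, 180 steps computed alike: a median move of +0.1 kcal/mol, eight of ten from -0.3 kcal/mol to +0.4 kcal/mol: this step lies inside that span. In the median the class hardly moves, by +0.1 kcal/mol: what matters is the allowance; for a next step computed alike expect the barrier at ωB97M-V/def2-TZVP within 0.4 kcal/mol of its barrier at M06-2X/def2-TZVP plus the class's median: it held in eight of ten or more of these steps. With nothing added this step's barriers at M06-2X/def2-TZVP and at ωB97M-V/def2-TZVP lie 0.1 kcal/mol apart; the class's median added gives a sum of 17.9 kcal/mol, 0.0 kcal/mol away: within the allowance. This step is one of the 180 steps counted.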